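`C[CH2:1][OH:4].C1COC(C[CH:5]=[O:6])O1>>C[CH:1]=[O:4].C1COC(C[CH2:5][OH:6])O1`

`C[CH2:1][OH:4].c1cc(C[CH:5]=[O:6])ccn1>>C[CH:1]=[O:4].c1cc(C[CH2:5][OH:6])ccn1`

Each of the two reactions drawn here, read from left to right, is an uncatalysed transfer of two hydrogens from an alcohol to a carbonyl group.

One group is swapped between these two drawings and everything else stays put: the 1,3-dioxolan-2-yl member carries a 1,3-dioxolan-2-yl group on its aldehyde, and the 4-pyridyl member carries a 4-pyridyl group in the same place. The first group is a five-membered ring of three carbons and two oxygens, attached through the carbon between the two oxygens. The second is a six-membered ring of five carbons and one nitrogen, attached through the carbon opposite the nitrogen.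

In both members the alcohol is ethanol: its C1 carries H1, and its O4 carries H4. The aldehyde has C5 double-bonded to O6, and C5 is joined to one methylene. That methylene holds the swapped group, one carbon away from C5, and none of the group's own bonds changes in the drawing.

The bench chemist's bookkeeping is the same for both. H1-C1 and O4-H4 break, while H1-C5 and H4-O6 form. C1-O4 rises to a double bond, and C5-O6 drops to a single bond. Ethanol ends up as acetaldehyde. The aldehyde ends up as a primary alcohol, with the hydroxyl group on C5 and the ring still on the methylene.

No structure is optimised anew for the other kind of energy: geometries and harmonic frequencies are those of B3LYP-D3(BJ)/def2-SVP; no lower barrier is named where the two lie within 1.0 kcal/mol; a barrier means, for both members, the height above the separated molecules; the barriers are given at B3LYP-D3(BJ)/def2-SVP, in the gas phase, all of them; a zero-point-corrected energy holds the electronic energy and the zero-point energy of the harmonic vibrations.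

In electronic energy the calculation gives 17.1 kcal/mol for the 1,3-dioxolan-2-yl member and 18.3 kcal/mol for the 4-pyridyl member: the 1,3-dioxolan-2-yl member has the lower barrier, by 1.2 kcal/mol.

For the 1,3-dioxolan-2-yl member the barrier in the zero-point-corrected energy is 14.7 kcal/mol, for the 4-pyridyl member it is 15.7 kcal/mol: 1.0 kcal/mol apart, and so too close to call.

Between electronic energy and the zero-point-corrected energy the two barriers move by -2.4 kcal/mol (the 1,3-dioxolan-2-yl member) and -2.6 kcal/mol (the 4-pyridyl member): the gap (the 4-pyridyl member's barrier less the 1,3-dioxolan-2-yl member's) goes from +1.2 kcal/mol to +1.0 kcal/mol and so moves by 0.2 kcal/mol.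

With 250 pairs of 226 reactions of this class counted, barriers move by 2.5 kcal/mol in the median, gaps by 0.2 kcal/mol, each taken without its sign; in eight of ten pairs the gap moves by 0.3 kcal/mol at most; of the 136 pairs whose gap is called in electronic energy, the order in the zero-point-corrected energy is the same in 118, the reverse in none and too close to call in 18; this pair is among those counted.

When a further pair of the class is taken up, the gap in electronic energy stands for the gap in the zero-point-corrected energy, give or take 0.3 kcal/mol in eight cases of ten; a single barrier is another matter: its median move, 2.5 kcal/mol, is at least twice the gap's, 0.2 kcal/mol; the 0.3 kcal/mol comes from the spread of the gaps' moves and says nothing of the error of the harmonic treatment.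

This pair's gap moves by 0.2 kcal/mol, within the allowance of 0.3 kcal/mol; the order of the two is called in electronic energy and too close to call in the zero-point-corrected energy.

How often such an estimate holds was counted on some computed cases of the class; for further cases it may hold less often.

The electronic barriers are better taken from ωB97M-V/def2-TZVP, which on the same geometries gives 26.4 kcal/mol for the 1,3-dioxolan-2-yl member and 27.0 kcal/mol for the 4-pyridyl member.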